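`C/[C:2](C1OCCO1)=[S+:4]\[O-:1].OC[C:7]#[CH:9]`

One group differs between the two reactions, and I start from it: the group on C2 is 1,3-dioxolan-2-yl in one member and propyl in the other. The rest of both molecules is identical. I write the reaction out for the 1,3-dioxolan-2-yl member: `C/[C:2](C1OCCO1)=[S+:4]\[O-:1].OC[C:7]#[CH:9]>>C[C@:2]1(C2OCCO2)[S:4][O:1][CH:9]=[C:7]1CO`. For the propyl member the starting molecule is `CCC/[C:2](C)=[S+:4]/[O-:1]`, and the partner stays `C#CCO`.

Now I read the atoms. C2 carries a methyl group as well and is double-bonded to S4. S4 carries O1. C7 and C9 are the two carbons of the triple bond, and C7 bears the hydroxymethyl arm. Two bonds form: C2-C7 and O1-C9. The product ring holds five atoms: C2, S4, O1, C9 and C7. The varied group sits directly on C2, an atom that gains a bond.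

That settles the setting, and I have three questions. What does the swap do to the barrier? What happens at C2-C7, the new bond on the changed atom? What happens at O1-C9, the new bond away from it?

The barrier comes now. I fix the convention: unless the sentence names something else, read every energy as electronic energy at ωB97M-V/def2-TZVP on geometries from B3LYP-D3(BJ)/def2-SVP in the gas phase and every barrier as measured from the separated molecules. Going from the 1,3-dioxolan-2-yl member to the propyl member raises the barrier in electronic energy above the separated molecules at ωB97M-V/def2-TZVP//B3LYP-D3(BJ)/def2-SVP in the gas phase by 1.1 kcal/mol, from 23.9 kcal/mol to 25.0 kcal/mol.

Next I look at each saddle point, and I fix the terms for that too: charges are IAO charges and bond orders are Wiberg bond orders in the IAO basis, at B3LYP-D3(BJ)/def2-SVP. Where do these saddle points stand on the path? The transition state is early in both members.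

I take the bond on the changed atom now. C2-C7 at the transition state of the propyl member, 2.31 Å, is longer than that bond at the transition state of the 1,3-dioxolan-2-yl member, 2.25 Å.

Then I turn to the bond that closes the ring at O1. O1-C9 at the transition state of the propyl member, 2.06 Å, is shorter than that bond at the transition state of the 1,3-dioxolan-2-yl member, 2.13 Å.

How evenly do the two new bonds come in for the propyl member? At the transition state of the propyl member, C2-C7 and O1-C9 are about equally far along.

I move on to the charges, beginning with the two carbons that are joining. The charge on C2 at the transition state of the 1,3-dioxolan-2-yl member, -0.14 e, is more negative than that at the transition state of the propyl member, -0.10 e. Its partner carbon is next: the charge on C7 at the transition state of the 1,3-dioxolan-2-yl member, -0.09 e, is more positive than that at the transition state of the propyl member, -0.12 e. I check the atoms of the other new bond as well: the two members are about the same in the charge on O1 and the charge on C9, all at the transition state.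

Where does the step end? The reaction energy in electronic energy between the separate, relaxed molecules of the two sides at ωB97M-V/def2-TZVP//B3LYP-D3(BJ)/def2-SVP in the gas phase for the 1,3-dioxolan-2-yl member, -55.9 kcal/mol, is lower than that for the propyl member, -49.3 kcal/mol.

I return to the barriers once again, now from the geometry's own calculation. The barrier in electronic energy above the separated molecules at B3LYP-D3(BJ)/def2-SVP in the gas phase for the 1,3-dioxolan-2-yl member, 11.5 kcal/mol, is lower than that for the propyl member, 15.2 kcal/mol.

And the O1-C9 distance at the transition state, beside the barrier?

In this pair the lower barrier in electronic energy above the separated molecules at ωB97M-V/def2-TZVP//B3LYP-D3(BJ)/def2-SVP in the gas phase goes with the longer O1-C9 distance at the transition state.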